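`C=[CH:5][N@H+:1](CN)[O-:8]`

The bonds to be made and broken, C5-O8 and N1-C5, are read off the reaction `C=[CH:5][N@H+:1](CN)[O-:8]>>C=[CH:5][O:8][NH:1]CN`. The bonds that change in this step: a carbon-oxygen bond forms and a carbon-nitrogen bond breaks; the members of its class, steps that start from one molecule, drawn from a public data set and recomputed here, share this pattern. The sorting looks at the changing bonds and at which of them share an atom, at nothing beyond in the molecule; the members hold up to 10 non-hydrogen atoms. The reactant is a single open-chain molecule of six non-hydrogen atoms. Its centre is N1, which carries a positive formal charge and four substituents as drawn: a hydrogen, O8, C5 and the methylene carbon of an aminomethyl group. O8 is bonded to N1 alone and carries the negative formal charge. The two formal charges lie on neighbouring atoms and cancel, giving the reactant a net charge of zero. C5 is the inner carbon of a vinyl group: it bears one hydrogen, a double bond to a terminal methylene carbon and its single bond to N1. The amino group of the aminomethyl substituent is primary. C5 is the atom that both changing bonds share. In the product the new bond is C5-O8, and N1-C5 is lost: the vinyl group now stands on O8, which bears C5 and N1 and has no formal charge, and N1 is a neutral nitrogen bearing a hydrogen, O8 and the aminomethyl group. Geometries from B3LYP-D3(BJ)/def2-SVP; on them electronic energies in the gas phase, barriers from the minimum at the reactant end of the path. This step's barrier is 28.7 kcal/mol at B3LYP/def2-SVP and 29.5 kcal/mol at B3LYP-D3(BJ)/def2-SVP: it moves by +0.8 kcal/mol. Over 145 steps of the class, computed alike, that change has a median of +0.8 kcal/mol; its middle eight tenths run from +0.2 kcal/mol to +1.2 kcal/mol: this step lies inside that span. The rule to carry over to a next step of this class computed alike: barrier at B3LYP/def2-SVP plus the class's median gives the barrier at B3LYP-D3(BJ)/def2-SVP, within 0.6 kcal/mol for eight of ten or more of the steps counted. This step's own barriers, 28.7 kcal/mol at B3LYP/def2-SVP and 29.5 kcal/mol at B3LYP-D3(BJ)/def2-SVP, differ by 0.8 kcal/mol; once the median is added the distance is 0.0 kcal/mol (the sum: 29.5 kcal/mol): within the allowance. This step is itself among the 145 steps counted.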